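Which groups sit on the reacting atoms of `COc1ccc([C@@H:6]2[CH:2]=[CH:3][O:9]2)cc1>>COc1ccc(/[CH:6]=[CH:2]/[CH:3]=[O:9])cc1`?

As drawn, from left to right, this step is a four-electron ring opening of a 2H-oxete.

C6 carries one hydrogen and a benzene ring, and that ring has a methoxy group at the position para to C6. C2 and C3 carry one hydrogen each. O9 carries no group of its own. As drawn, C6 is a stereocentre in the reactant and is none in the product.

What is the molecule on the left? The reactant `COc1ccc([C@@H]2C=CO2)cc1` is a four-membered ring of three carbons and one oxygen, with one carbon-carbon double bond inside the ring.

What is the molecule on the right? The product `COc1ccc(/[CH:6]=[CH:2]/[CH:3]=[O:9])cc1` is an open-chain aldehyde with C3 as its carbonyl carbon. The benzene ring on C6 and the carbonyl carbon C3 are drawn trans across the carbon-carbon double bond of the chain.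

Which bonds are gone, and which are new? O9-C6 breaks, and this opens the ring. No pair of atoms that is unbonded on the left becomes bonded on the right. C2-C6 rises to a double bond. O9-C3 rises to a double bond. C3-C2 drops to a single bond.

Geometries, harmonic frequencies and energies are all computed at B3LYP-D3(BJ)/def2-SVP in the gas phase; the class is one in which one molecule becomes another; each reaction energy is the difference between the reactant and the product, each at its lowest located minimum: what the product side has, less what the reactant side has. This step has an electronic reaction energy of -35.3 kcal/mol; with zero-point energy it stands at -35.6 kcal/mol: a correction of -0.3 kcal/mol. The correction is a change in zero-point energy, the energy that every vibration keeps even at absolute zero: as many molecules leave as entered, and what changes is how stiff the vibrations are. Class aside, over 14,077 computed steps in which one molecule becomes another, none larger than 26 non-hydrogen atoms, the correction has a median of 0.0 kcal/mol, and four in five lie between -0.9 kcal/mol and +1.8 kcal/mol; for any such step of a class not counted here the electronic reaction energy stands as the estimate; margin 1.8 kcal/mol. Set apart as this class, 319 counted steps show a median correction of -0.5 kcal/mol, with -0.9 kcal/mol to -0.2 kcal/mol for four in five; the step told here stands inside that range. The reaction energy with zero-point energy of a further step of this class is estimated by its electronic reaction energy less 0.5 kcal/mol, the margin being 0.4 kcal/mol, that range's farthest reach from its median; both margins are on the correction between the two kinds of energy, neither on the level's own error. On this step the coarser rule adds nothing: -35.3 kcal/mol against -35.6 kcal/mol computed, 0.3 kcal/mol apart, inside the coarser rule's margin of 1.8 kcal/mol. By the class's median, -35.3 kcal/mol less 0.5 kcal/mol, the estimate for this step is -35.8 kcal/mol: a gap of 0.2 kcal/mol to the computed -35.6 kcal/mol, inside the class's margin of 0.4 kcal/mol; of the two the class's rule lands nearer.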